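Student: How close can someone come to the barrier and the transition-state geometry of this cycloaddition from the drawn structures alone?

Begin with what the forecaster could see. It had the two reactants and the product as drawn, the list of bonds that change, the method and the medium, and the questions. It had no energy, no length, no bond order and no charge from the calculation.

The drawn reaction is `C1CC1[N+:9](=[CH2:6])[O-:8].C1[CH:4]=[CH:5]1>>C1CC1[N:9]1[CH2:6][C@H:4]2C[C@H:5]2[O:8]1`. To fix the names, partner A is `[CH2:6]=[N+:9]([O-:8])C1CC1`, which bears C6, O8 and N9, and partner B is `[CH:5]1=[CH:4]C1`, which bears C4 and C5. In partner A, N9 carries a formal positive charge and a cyclopropyl group, O8 carries a formal negative charge, and C6 is a methylene end drawn with a double bond to N9. Partner B is a ring of three carbons with C4 and C5 joined by the double bond. In the product C6-C4 is a new bond and O8-C5 is a new bond, so a ring of five atoms closes, made of N9, C6, C4, C5 and O8. It shares the C4-C5 edge with the ring of three carbons that partner B brings along. C6-N9 drops to a single bond, and C4-C5 drops to a single bond as well. The arrangement treated is the exo one.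

Now the reasoning from the structures. The forecaster reasoned that the double bond of the three-membered ring lies high in energy and that turning it into a single bond would release much of that energy. It therefore expected this alkene to react more readily than an ordinary one, and it expected a low barrier. The forecaster thought that the unsubstituted carbon end keeps the other reactant reactive and that the cyclopropyl group on nitrogen would have little influence. The forecaster argued that the exo arrangement gives up a small stabilising contact, so the barrier should be slightly raised but still low. Because it expected a strongly exothermic reaction with so reactive an alkene, the forecaster concluded that the transition state would come early, with both new bonds still long. The forecaster judged the carbon end to be the more exposed one and mistook it for the more nucleophilic one, which in a nitrone is the oxygen, so it expected the carbon-carbon contact to be the shorter of the two and the carbon-oxygen contact the longer.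

Then the calculation, geometry before energy. The optimised saddle point has the reacting atoms in a ring of five atoms, and it shows C6-C4 at 2.27 Å at the transition state. For this carbon-carbon distance, the forecast of 2.25 Å for C6-C4 was 0.02 Å too short, which counts as a hit. The other contact of the same structure is O8-C5 at 2.24 Å. The forecast of 2.35 Å for O8-C5 was 0.11 Å too long, which counts as a hit.

How far have the bonds come at that point? A word on the measures used: the bond orders are of Wiberg's kind, in the IAO basis and the charges are IAO charges, at B3LYP-D3(BJ)/def2-SVP. By these measures C6-C4 has made 29% of its change in bond order at the transition state, and O8-C5 has made 24% of its change in bond order. Over the pair, the two forming bonds have made 26% of their change in bond order on average. On where the saddle point lies along the path, the blind forecast that the transition state would be early holds: this is an early transition state.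

The height remains. The convention is this: unless something else is named, an energy here is an electronic energy at B3LYP-D3(BJ)/def2-TZVP on geometries from B3LYP-D3(BJ)/def2-SVP in the gas phase, and a barrier is counted from the separated molecules. The overall change from reactants to product is a reaction energy in electronic energy between the separate, relaxed molecules of the two sides at B3LYP-D3(BJ)/def2-TZVP//B3LYP-D3(BJ)/def2-SVP in the gas phase that comes to -49.9 kcal/mol. With the basis of the geometry optimisation the climb is a barrier in electronic energy above the separated molecules at B3LYP-D3(BJ)/def2-SVP in the gas phase that comes to 1.1 kcal/mol. In that splitting, the 7.0 kcal/mol of electronic energy to distort partner A, the 5.7 kcal/mol of electronic energy to distort partner B and the electronic interaction energy of -11.6 kcal/mol between them add up to the barrier of 1.1 kcal/mol in electronic energy above the separated molecules at B3LYP-D3(BJ)/def2-SVP in the gas phase. The calculation finally arrives at a barrier in electronic energy above the separated molecules at B3LYP-D3(BJ)/def2-TZVP//B3LYP-D3(BJ)/def2-SVP in the gas phase that comes to 4.8 kcal/mol. Against that number, the blind forecast of 8.0 kcal/mol for the barrier in electronic energy above the separated molecules at B3LYP-D3(BJ)/def2-TZVP//B3LYP-D3(BJ)/def2-SVP in the gas phase was 3.2 kcal/mol too high. On the same geometries the more reliable ωB97M-V/def2-TZVP gives this step a barrier of 5.6 kcal/mol and a reaction energy of -59.2 kcal/mol.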